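We begin at the reactant end of the path, with every bond still as drawn on the left of this scheme: `c1coc(-c2cc[c:9]([N:4]=[N+:8]=[N-:2])[n:5]c2)c1>>c1coc(-c2cc[c:9]3[n:4][n:8][n:2][n:5]3c2)c1`. The step drawn here, read from left to right, is an azide-tetrazole ring closure.

Take the left side slowly, and read the labels as you go. You have a six-membered pyridine ring, and its ring nitrogen is N5. The carbon beside it, C9, carries the azide chain: N4 sits on C9, N8 sits on N4, and N2 is the end of the chain. Formally, N8 carries the plus charge and N2 the minus charge. Another carbon of the pyridine ring carries a furan ring, and the atoms of the furan ring have no labels.

Now the right side. What do you see there that is new? The product has a five-membered ring fused to the six-membered one. Its atoms are C9, N4, N8, N2 and N5. The chain is now part of a ring, and the one new bond is N5-N2.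

Two bonds that exist on both sides also matter here. We will speak of bond orders for them, and you need to know what that term means: the bond orders are of Wiberg's kind, in the IAO basis. In the calculation, the order of C9-N4 goes up and the order of N8-N2 goes down.

So what is open? How many stages does the path have? Where does the transition state lie? How high is it? And how do the two ends of the path stand to each other? For the heights you need a convention: unless something else is named, an energy here is an electronic energy at B3LYP-D3(BJ)/def2-SVP in the gas phase, and a barrier is counted from the minimum at the reactant end of the path.

Start with the shape of the path. The path runs in one stage.

And where on that path is the transition state? The transition state comes at 48% of the stretch of the path in which the bonds change. How does that position read in terms of the bonds? Judged by how far the bond changes have come, the transition state is early.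

Now look at the molecule at the saddle point, and keep your eye on the gap between N5 and N2. There, at 48% of the stretch of the path in which the bonds change the electronic energy at B3LYP-D3(BJ)/def2-SVP in the gas phase is 20.5 kcal/mol above the minimum at the reactant end of the path, with N5-N2 at 1.98 Å (bond order 0.45).

How high is the climb, then? The calculation puts it at a barrier of 20.5 kcal/mol in electronic energy above the minimum at the reactant end of the path at B3LYP-D3(BJ)/def2-SVP in the gas phase. Beside it stands a barrier of 20.0 kcal/mol in electronic energy above the minimum at the reactant end of the path at ωB97M-V/def2-TZVP//B3LYP-D3(BJ)/def2-SVP in the gas phase.

Now go on past the top of the path and look at the same gap once more, the one between N5 and N2. At 74% of the stretch of the path in which the bonds change the electronic energy at B3LYP-D3(BJ)/def2-SVP in the gas phase is 16.4 kcal/mol above the minimum at the reactant end of the path, with N5-N2 at 1.69 Å (bond order 0.79). The point at 74% of that stretch is not the path's end: its energy stands 15.0 kcal/mol above the minimum at the product end of the path. The calculation finds a reaction energy in electronic energy between the minima at the two ends of the path at B3LYP-D3(BJ)/def2-SVP in the gas phase that comes to 1.4 kcal/mol. This step's reaction energy is better taken from ωB97M-V/def2-TZVP, which on the same geometries gives -4.6 kcal/mol. In electronic energy the step is therefore downhill, not uphill.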